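`C#[C:4][C:7](=[O:9])[C:1](C)=[C:8](N)N>>C#[C:4][C:8](N)(N)[C:1](C)=[C:7]=[O:9]` Of the carbons of the ethynyl group, is the one bonded to the carbonyl carbon at its most negative at the transition state of the three places? As drawn, the reactant is an ynone whose carbonyl carbon also holds an alkene bearing a methyl group at one end and two amino groups at the other. The ethynyl group migrates: C8-C4 forms and C7-C4 breaks, which leaves a ketene next to a carbon with two amino groups.

In e, and in the order reactant end of the path, transition state, product end, the labelled atoms bear these IAO charges, at B3LYP-D3(BJ)/def2-SVP: C4 -0.05, -0.22, -0.09; C7 0.31, 0.36, 0.41; C1 -0.18, -0.23, -0.20; C8 0.27, 0.34, 0.25; O9 -0.45, -0.36, -0.28. C4 is the inner carbon of the ethynyl group, the atom that leaves the carbonyl carbon for the diamino carbon, and C4 is more negative at the transition state than at either end of the path: by 0.17 e than at the reactant end, by 0.13 e than at the product end. Summed without regard to sign, the charge on the labelled atoms is larger at the transition state than at either end of the path.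

Bond by bond, the Wiberg order (IAO basis, at B3LYP-D3(BJ)/def2-SVP) at the reactant end of the path, the transition state, the product end: C8-C4 0.00, 0.47, 0.99; C7-C4 1.02, 0.42, 0.01; C7-C1 1.16, 1.52, 1.68; C7-O9 1.66, 1.83, 2.04; C8-C1 1.43, 0.99, 0.94. Over the bonds that form or break (C8-C4 and C7-C4), and not over those that only change their order, the synchronicity at the transition state comes to 0.89; at 1 all of them would have gone through the same share of their change in bond order. The transition state has a single imaginary frequency of 578i cm-1; of the stretching of the two forming and breaking bonds in that mode C8-C4 makes up the largest share, 55%. Both bonds that form or break end at C4, the migrating carbon of the alkyne. The Wiberg orders of an atom's own changing bonds, summed at the reactant end of the path, then at the transition state, then at the product end: C4 (C8-C4 and C7-C4): 1.02, 0.89, 1.00, with its lowest value at the transition state. Of every 100 labelled atoms, in the steps computed for this set as this one was, that have two or more changing bonds and are more negative at the transition state than at either end of the path, the sum of these bonds' orders is lowest at the transition state, by 0.10 or more against both ends, in 95, neither lowest nor highest by that much in 5, and highest in 0; C4 is one of the 95 with the lowest sum at the transition state. For the passage of the ethynyl group from C7 to C8 across the ring of four atoms, the calculation gives a 56.3 kcal/mol barrier in electronic energy above the minimum at the reactant end of the path at ωB97M-V/def2-TZVP//B3LYP-D3(BJ)/def2-SVP in the gas phase.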